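`C[C@H:3]1[CH:1]=[C:9](c2cccc(C#N)c2)[CH2:4][S:7]1(=O)=O`

C3 carries a methyl group and one hydrogen, and it is a stereocentre. Its neighbour in the ring on one side is C1, which has one hydrogen and no other group. C4, on the far side of the sulfur S7, is a bare methylene carbon with two hydrogens. Its carbon neighbour is C9, which bears a phenyl ring, and that phenyl ring has a cyano group at its meta position. S7 carries two oxygens, each drawn with a double bond, and it is bonded to both C3 and C4.

Seen as a whole, the reactant `C[C@H]1C=C(c2cccc(C#N)c2)CS1(=O)=O` is a five-membered ring of four carbons and one sulfur. The same molecule with its atoms labelled is `C[C@H:3]1[CH:1]=[C:9](c2cccc(C#N)c2)[CH2:4][S:7]1(=O)=O`, and the one double bond of the ring joins C1 and C9.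

The reaction takes the sulfur out of the ring. C3-S7 and C4-S7 break, and S7 leaves with its two oxygens as sulfur dioxide, `O=S=O`. The four remaining carbons make an open chain in the order C3, C1, C9, C4: C3-C1 rises to a double bond, C9-C4 rises to a double bond, and C1-C9 drops to a single bond. The whole change, with labels, is `C[C@H:3]1[CH:1]=[C:9](c2cccc(C#N)c2)[CH2:4][S:7]1(=O)=O>>C/[CH:3]=[CH:1]/[C:9](c1cccc(C#N)c1)=[CH2:4].O=[S:7]=O`.

The product `[CH2:4]=[C:9](/[CH:1]=[CH:3]/C)c1cccc(C#N)c1` is a diene. The methyl group stays on C3, which is now an alkene carbon and no longer a stereocentre, and the drawn product has this methyl group trans to C9. C1 keeps its one hydrogen. The phenyl ring stays on C9, an inner carbon of the diene, with its cyano group still at the meta position. C4 is now the methylene end of the chain.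

A card of this reaction's class is counted over 36 reactions that we have computed ourselves, each with a path that joins its two ends; each is, as drawn, a cheletropic loss of sulfur dioxide from a 3-sulfolene to a diene; all of them are computed here along the path that forms the new stereogenic double bond in the (E) form, start from a 3-sulfolene with groups at position 2 or 5 and at position 3 or 4, and vary in the group on a double-bond carbon of 3-sulfolene, with a fixed methyl group on the saturated ring carbon on the far side of the double bond. The level is ωB97M-V/def2-TZVP//B3LYP-D3(BJ)/def2-SVP in the gas phase, the energies are electronic, and a barrier counts from the minimum at the reactant end of the path. From 31.3 kcal/mol to 33.3 kcal/mol run the middle eight tenths of the card's barriers; the median of all is 32.4 kcal/mol. The card's test on itself: each member is left out in turn and given the median of the others; the mean absolute error is 0.7 kcal/mol, and 97% of the estimates lie within two kcal/mol. For this reaction the estimate, the median of the other members, is 32.5 kcal/mol. Computed for this reaction itself, the barrier is 31.8 kcal/mol. Against the card's middle eight tenths this barrier lies inside the span. The estimate is 0.7 kcal/mol too high; this miss is about as large as the card's mean error, 0.7 kcal/mol. At the saddle point, C3-S7: between 2.42 Å and 2.48 Å in eight of ten of the card's reactions, 2.45 Å by the card's estimate, 2.47 Å in the calculation; C4-S7: between 2.10 Å and 2.20 Å in eight of ten of the card's reactions, 2.14 Å by the card's estimate, 2.10 Å in the calculation. The saddle point is central, judged by how far the bond changes have come.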